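`[H]/N=[CH:9]\[CH2:6]C[C:3](=O)[NH2:2]`

Four atoms carry the whole change: C6, C3, N2 and C9, and at the saddle point they close into a ring of four. The reactant `[H]/N=[CH:9]\[CH2:6]C[C:3](=O)[NH2:2]` is an open chain. C9 is the imine carbon at one end, C6 is the methylene group next to it, and C3 is the amide carbon at the other end, which holds the amino nitrogen N2.

What has to happen inside that ring? C6-C9 breaks and C3-N2 breaks. C6-C3 forms and N2-C9 forms. The two carbons exchange their partners, so the chain comes apart into two molecules. C6, C3 and the methylene group between them make up the three-membered ketone `O=[C:3]1C[CH2:6]1`, while N2 moves to the imine carbon and gives `[H]/N=[CH:9]\[NH2:2]`.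

At which level were the structures found? The saddle point and the minima on both sides of it were optimised at B3LYP-D3(BJ)/def2-SVP in the gas phase. Every other level was applied as a single point on these same structures.

How are the energies counted? Throughout, barriers are counted from the minimum at the reactant end of the path; unless something else is named they are given in electronic energy, in the gas phase, at B3LYP-D3(BJ)/def2-SVP.

What does the dispersion term do to the height of this saddle point? The calculation finds that at B3LYP-D3(BJ)/def2-SVP, in electronic energy, the D3(BJ) dispersion term lowers the barrier, counted from the minimum at the reactant end of the path, by 1.6 kcal/mol.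

How much does the number move when the level is exchanged for another one with another basis set? According to the calculation, going from B3LYP-D3(BJ)/def2-SVP to M06-2X/def2-TZVP//B3LYP-D3(BJ)/def2-SVP, in electronic energy in the gas phase, raises the barrier, counted from the minimum at the reactant end of the path, by 2.3 kcal/mol.

And with the remaining level? Here going from B3LYP-D3(BJ)/def2-SVP to ωB97M-V/def2-TZVP//B3LYP-D3(BJ)/def2-SVP, in electronic energy in the gas phase, raises the barrier, counted from the minimum at the reactant end of the path, by 3.7 kcal/mol.

How high is the barrier itself at each of these levels? The calculation gives the following heights: keeping the structures of the saddle point and of the minima on both sides as B3LYP-D3(BJ)/def2-SVP gave them, the barrier in electronic energy above the minimum at the reactant end of the path in the gas phase is 93.2 kcal/mol at B3LYP-D3(BJ)/def2-SVP, 94.9 kcal/mol at B3LYP/def2-SVP, 95.5 kcal/mol at M06-2X/def2-TZVP and 96.9 kcal/mol at ωB97M-V/def2-TZVP.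

Where does the product end of the path lie relative to the reactant end? At the level of the geometry the calculation gives a 50.0 kcal/mol reaction energy in electronic energy between the minima at the two ends of the path at B3LYP-D3(BJ)/def2-SVP in the gas phase.

With the dispersion term left out it gives a 49.2 kcal/mol reaction energy in electronic energy between the minima at the two ends of the path at B3LYP/def2-SVP//B3LYP-D3(BJ)/def2-SVP in the gas phase.

The next level in the same order yields a 48.4 kcal/mol reaction energy in electronic energy between the minima at the two ends of the path at M06-2X/def2-TZVP//B3LYP-D3(BJ)/def2-SVP in the gas phase.

For the remaining level the calculation gives a 50.1 kcal/mol reaction energy in electronic energy between the minima at the two ends of the path at ωB97M-V/def2-TZVP//B3LYP-D3(BJ)/def2-SVP in the gas phase.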